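I start with what is drawn: `c1ccc([C:5]#[N+:2][CH2-:3])cc1.COC[C:8]#[CH:9]>>COC[C:8]1=[CH:9][C:5](c2ccccc2)=[N:2][CH2:3]1`. C5 carries a phenyl ring and is triple-bonded to N2. N2 bears the positive charge. C3 is a methylene end on N2 and bears the negative charge. On the other partner, C8 carries the methoxymethyl group. C9 carries only its hydrogen. C8 and C9 share a triple bond. I commit to the changes now: C5-C9 forms, C3-C8 forms, and C9-C8 and C5-N2 each drop to a double bond. The product holds a ring of five atoms. The step drawn here, read from left to right, is a 1,3-dipolar cycloaddition of a nitrile ylide to an alkyne.

What should such a pair do? The forecaster reasoned that C3 sits very high in energy and that the bent dipole is already prepared for bond formation. It reasoned that the addition should be fast even with an unactivated alkyne. The forecaster thought the ether oxygen would pull only weakly. The forecaster reasoned that the phenyl on C5 would stabilise the dipole and raise the barrier a little. Then the forecaster reasoned that two pi bonds would turn into two strong carbon-carbon single bonds. It expected the loss of the high-energy dipole to release much energy. It expected the conjugated product ring to help as well.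

Now I need a convention. Unless something else is named, barriers are counted from the separated molecules and given in electronic energy, in the gas phase, at ωB97M-V/def2-TZVP//B3LYP-D3(BJ)/def2-SVP. The calculation gives a 7.0 kcal/mol barrier above the separated molecules, in electronic energy at ωB97M-V/def2-TZVP//B3LYP-D3(BJ)/def2-SVP in the gas phase. The blind forecast of 10.5 kcal/mol for the barrier in electronic energy above the separated molecules at ωB97M-V/def2-TZVP//B3LYP-D3(BJ)/def2-SVP in the gas phase was 3.5 kcal/mol too high.

That is one saddle point and one kind of energy. I move to the next kind. With zero-point energy I get a 7.7 kcal/mol barrier above the separated molecules, in electronic energy with zero-point energy at ωB97M-V/def2-TZVP//B3LYP-D3(BJ)/def2-SVP in the gas phase. Next comes a 7.5 kcal/mol barrier above the separated molecules, in enthalpy at ωB97M-V/def2-TZVP//B3LYP-D3(BJ)/def2-SVP in the gas phase.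

Free energy is the next stop. The free energy of activation is the gap in free energy between the saddle point and the starting molecules, the quantity on which a rate depends. The harmonic treatment gives a 19.2 kcal/mol barrier above the separated molecules, in free energy (harmonic, 1 atm) at ωB97M-V/def2-TZVP//B3LYP-D3(BJ)/def2-SVP in the gas phase. The treatment of low modes gives a 20.5 kcal/mol barrier above the separated molecules, in free energy (low modes after Grimme, 1 atm) at ωB97M-V/def2-TZVP//B3LYP-D3(BJ)/def2-SVP in the gas phase. I change the standard state and find a 17.3 kcal/mol barrier above the separated molecules, in free energy (harmonic, 1 M) at ωB97M-V/def2-TZVP//B3LYP-D3(BJ)/def2-SVP in the gas phase. The same change with the low modes gives an 18.6 kcal/mol barrier above the separated molecules, in free energy (low modes after Grimme, 1 M) at ωB97M-V/def2-TZVP//B3LYP-D3(BJ)/def2-SVP in the gas phase.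

Now I keep the geometries and swap the method. Keeping the structures of the saddle point and of the minima on both sides as B3LYP-D3(BJ)/def2-SVP gave them, the barrier in electronic energy above the separated molecules in the gas phase is 4.1 kcal/mol at B3LYP-D3(BJ)/def2-SVP, 8.2 kcal/mol at B3LYP/6-31G(d), 6.5 kcal/mol at ωB97X-D/def2-SVP, 7.9 kcal/mol at ωB97X-D/def2-TZVP and 7.0 kcal/mol at ωB97M-V/def2-TZVP. I compare each with the geometry's own level. Going from B3LYP-D3(BJ)/def2-SVP to B3LYP/6-31G(d)//B3LYP-D3(BJ)/def2-SVP, in electronic energy in the gas phase, raises the barrier, counted from the separated molecules, by 4.1 kcal/mol. Then, going from B3LYP-D3(BJ)/def2-SVP to ωB97X-D/def2-SVP//B3LYP-D3(BJ)/def2-SVP, in electronic energy in the gas phase, raises the barrier, counted from the separated molecules, by 2.4 kcal/mol. Finally, going from B3LYP-D3(BJ)/def2-SVP to ωB97X-D/def2-TZVP//B3LYP-D3(BJ)/def2-SVP, in electronic energy in the gas phase, raises the barrier, counted from the separated molecules, by 3.8 kcal/mol.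

Solvent comes last. At B3LYP-D3(BJ)/def2-SVP, in electronic energy, a conductor-like polarizable continuum model of acetonitrile in place of the gas phase raises the barrier, counted from the separated molecules, by 1.1 kcal/mol. At B3LYP-D3(BJ)/def2-SVP, in electronic energy, the SMD (solvation model based on density) continuum model of acetonitrile in place of the gas phase raises the barrier, counted from the separated molecules, by 1.1 kcal/mol. At B3LYP-D3(BJ)/def2-SVP, in electronic energy, a conductor-like polarizable continuum model of toluene in place of the gas phase moves the barrier, counted from the separated molecules, by 0.6 kcal/mol: the two values count as about the same. At B3LYP-D3(BJ)/def2-SVP, in electronic energy, the SMD (solvation model based on density) continuum model of toluene in place of the gas phase moves the barrier, counted from the separated molecules, by 0.9 kcal/mol: the two values count as about the same.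

Where does the step lead? The path shows a reaction energy that comes to -90.2 kcal/mol between the minima at the two ends of the path, in electronic energy at B3LYP-D3(BJ)/def2-SVP in the gas phase. It also shows a reaction energy that comes to -93.7 kcal/mol between the minima at the two ends of the path, in electronic energy at ωB97M-V/def2-TZVP//B3LYP-D3(BJ)/def2-SVP in the gas phase. The two sides show a reaction energy that comes to -97.9 kcal/mol between the separate, relaxed molecules of the two sides, in electronic energy at ωB97M-V/def2-TZVP//B3LYP-D3(BJ)/def2-SVP in the gas phase. The blind forecast of -70.0 kcal/mol for the reaction energy in electronic energy between the separate, relaxed molecules of the two sides at ωB97M-V/def2-TZVP//B3LYP-D3(BJ)/def2-SVP in the gas phase was 27.9 kcal/mol too high.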